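For the step `COC(OC)[C@@H]1C[C@H:2]2[CH:6]=[N:4][C@:1]1(C)[N:3]=[N:9]2>>COC(OC)[C@@H]1C[CH:2]=[CH:6][N:4]=[C:1]1C.[N:9]#[N:3]`, which bonds change, in what sequence, and how high is the barrier?

C1 carries a methyl group and is bonded to N3, to N4 and to the ring carbon that bears the dimethoxymethyl group. C2 carries one hydrogen and is bonded to N9, to C6 and to a ring methylene group. C6 and N4 are joined by a drawn double bond. N3 and N9 are joined by another and form a two-atom bridge between C1 and C2.

As drawn, from left to right, this step is a retro-Diels-Alder loss of dinitrogen from the bicyclic adduct of an azine and an alkene.

Two bonds break: C1-N3 and N9-C2. In the drawn product, C1-N4 and C2-C6 rise to double bonds, C6-N4 drops to a single bond, and N3-N9 rises to a triple bond in the departing dinitrogen.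

The forecaster reasoned that C1-N3 should stretch first, since N4 could delocalize the positive character developing at the fully substituted C1. N9-C2 was expected to break later, once the nitrogen atoms had begun to organize into the departing molecule. The forecaster concluded that the path would run in two stages. The forecaster reasoned that a strongly exothermic loss of dinitrogen should give an early transition state. The forecaster inferred a figure for the barrier from the stabilization it expected at C1 and the conjugation it expected in the ring.

Along the path, energies are given in electronic energy at B3LYP-D3(BJ)/def2-SVP in the gas phase, unless something else is named, and a barrier is counted from the minimum at the reactant end of the path. By bond order is meant the Wiberg bond order in the IAO basis, by charge the IAO charge. The two bonds to watch are C1-N3 and N9-C2. 4% into the stretch of the path in which the bonds change, the electronic energy at B3LYP-D3(BJ)/def2-SVP in the gas phase stands at 2.0 kcal/mol above the minimum at the reactant end of the path; C1-N3 is 1.61 Å long (bond order 0.83), N9-C2 is 1.60 Å long (0.85).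

Where does the transition state lie? The transition state lies at 27% of the stretch of the path in which the bonds change. The blind forecast that the transition state would be early holds: judged by how far the bond changes have come at the transition state, 38% on average (under 40% early, over 60% late), the transition state is early; the per cent of the stretch says where it lies on the way, which is another measure.

How high is the climb? The calculation gives a 10.8 kcal/mol barrier in electronic energy above the minimum at the reactant end of the path at ωB97M-V/def2-TZVP//B3LYP-D3(BJ)/def2-SVP in the gas phase. Beside it stands a 7.2 kcal/mol barrier in electronic energy above the minimum at the reactant end of the path at B3LYP-D3(BJ)/def2-SVP in the gas phase. The blind forecast of 27.0 kcal/mol for the barrier in electronic energy above the minimum at the reactant end of the path at B3LYP-D3(BJ)/def2-SVP in the gas phase lies 19.8 kcal/mol over the calculated value.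

Do C1-N3 and N9-C2 change together or one after the other? The blind forecast that C1-N3 would change before N9-C2 along the path does not hold: along the path N9-C2 and C1-N3 change together. At the transition state, N9-C2 and C1-N3 are about equally far along. Over the whole stretch, C1-N3 reaches half of its change at 35% of the stretch of the path in which the bonds change, and N9-C2 reaches half of its change at 34% of that stretch.

As for the course of the path, the blind forecast that the path would run in two stages does not hold: the path has a single stage.

C1-N3 and N9-C2 can be read once more. 99% into the stretch of the path in which the bonds change, the electronic energy at B3LYP-D3(BJ)/def2-SVP in the gas phase stands at 22.1 kcal/mol below the minimum at the reactant end of the path; C1-N3 is 2.45 Å long (bond order 0.05), N9-C2 is 2.55 Å long (0.05).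

The point at 99% of that stretch is not the path's end: its energy stands 12.1 kcal/mol above the minimum at the product end of the path. The step shows a reaction energy in electronic energy between the minima at the two ends of the path at B3LYP-D3(BJ)/def2-SVP in the gas phase that comes to -34.2 kcal/mol.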